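`C[N:2]([C:5](c1cccnc1)=[O:9])[Si:3](C)(C)C>>C/[N:2]=[C:5](\c1cccnc1)[O:9][Si:3](C)(C)C`

`C[N:2]([C:5](C(F)(F)F)=[O:9])[Si:3](C)(C)C>>C/[N:2]=[C:5](\C(F)(F)F)[O:9][Si:3](C)(C)C`

The two reactions drawn here belong to one class: read from left to right, each is a 1,3-shift of a silyl group from nitrogen to oxygen.

Both reactions start from an amide whose nitrogen, N2, carries a methyl group and a trimethylsilyl group, and whose carbonyl carbon, C5, is double-bonded to O9. The silicon atom of the silyl group is Si3, and its three methyl groups stay on it from start to end. In each reaction the Si3-O9 bond forms and the Si3-N2 bond breaks. In the same step, N2-C5 rises to a double bond and C5-O9 drops to a single bond. The methyl group on N2 stays in place. The one group that is changed stands on C5. In the 3-pyridyl member it is a pyridine ring, bonded to C5 through a ring carbon with one further ring carbon between that point and the ring nitrogen. In the trifluoromethyl member it is a carbon bearing three fluorine atoms. C5 keeps its three neighbours, and it is bonded directly to N2 and O9, the atoms that lose and gain the bond to silicon. The changed group therefore sits next to these two atoms, one atom removed from each. Each product is a silyl imidate: N2 bears the methyl group and is double-bonded to C5, and C5 bears the changed group and O9, which carries the trimethylsilyl group.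

Each structure is the one optimised in the gas phase, and the solvent model is laid on it by a single point; all barriers here are electronic energies from one level, B3LYP-D3(BJ)/def2-SVP; the two barriers have one kind of zero: the reactant at its lowest located minimum; a gap is called only where it is larger than 1.0 kcal/mol. The 3-pyridyl member comes to a barrier of 16.8 kcal/mol in the gas phase, the trifluoromethyl member to one of 20.8 kcal/mol; between the two lies a gap of 4.0 kcal/mol, the 3-pyridyl member being the lower. In a conductor-like polarizable continuum model of acetonitrile the barrier is 18.1 kcal/mol for the 3-pyridyl member and 22.2 kcal/mol for the trifluoromethyl member: the 3-pyridyl member has the lower one, by 4.1 kcal/mol. From the gas phase to the conductor-like model of acetonitrile the 3-pyridyl member's barrier moves by +1.3 kcal/mol and the trifluoromethyl member's by +1.4 kcal/mol: the gap (the trifluoromethyl member's barrier less the 3-pyridyl member's) goes from +4.0 kcal/mol to +4.1 kcal/mol and so moves by 0.1 kcal/mol. Over 244 counted pairs, made of 171 reactions of this class, the median size of a barrier's move is 0.8 kcal/mol, that of a gap's move 0.2 kcal/mol; 0.5 kcal/mol or less holds for eight of ten gaps; 162 of the pairs have a gap that is called in the gas phase: in the conductor-like model of acetonitrile the order is kept in 152 of these, turned round in none and too close to call in 10; this pair is among those counted. If a further pair of this class is in question, take the gap in the gas phase as the estimate of the gap in the conductor-like model of acetonitrile, usually to within 0.5 kcal/mol; a barrier by itself moves by 0.8 kcal/mol in the median, at least twice as far as a gap (0.2 kcal/mol); how true the continuum model is lies outside these numbers. This pair's gap moves by 0.1 kcal/mol, within the 0.5 kcal/mol that eight of ten keep; the 3-pyridyl member has the lower barrier in the gas phase and in the conductor-like model of acetonitrile alike: the order holds.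

How often such an estimate holds was counted on some computed cases of the class; for further cases it may hold less often.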